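I begin with what the forecaster had in front of it. It could see the structures, the bonds that change, the level and the medium. It could see no number of the calculation.

Here is the reaction: `Cc1c(C(=O)N/N=C/c2cccc([O-])c2)no[n+]1[O-:2].C[CH2:9][Br:8]>>Cc1c(C(=O)N/N=C/c2cccc([O-])c2)no[n+]1[O:2][CH2:9]C.[Br-:8]`. I read the drawing. In the substrate, O2 is the exocyclic oxygen on the positive ring nitrogen, and it bears a formal negative charge. The same molecule carries a second negatively charged oxygen on a benzene ring at the far end of the side chain. In the bromoethane, C9 carries Br8 and a methyl group. O2-C9 forms. C9-Br8 breaks.

In kind, the step is a halide displacement at carbon by an anion.

Now I follow the forecast. The forecaster judged O2 a poor nucleophile. It reasoned that the adjacent positive nitrogen offset the charge on O2 and that the electron-poor ring spread its density. The forecaster thought that alkylation would destroy much of this stabilisation. The forecaster argued that the remote phenoxide could help mainly through electrostatics. It expected a clearly uphill step. It assumed that nothing would stabilise the separation of charge. It expected a late transition state. The carbon-bromine bond should be substantially stretched there. The forming O2-C9 bond should remain well short of completion. The electronic barrier should be high. Bringing two separated molecules together should add a further cost in free energy.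

I turn to the calculation.

A neural network potential named OrbMol v2 supplied the energies and geometries. Barriers start from the separated molecules, as gas-phase free energy (1 atm, 298 K, low modes after Grimme), save where noted.

How high is the climb? The computation returns a barrier of 47.5 kcal/mol. The blind forecast of 37.0 kcal/mol for the barrier was 10.5 kcal/mol too low. Comparing the two sides, I get a reaction energy of 80.8 kcal/mol between the isolated, relaxed molecules of the two sides. The path was traced from a single starting conformer.

Now the bonds. GFN2-xTB gave the Wiberg bond orders and the charges. The two changing bonds show O2-C9 with a bond order of 0.48 in the transition structure and C9-Br8 with a bond order of 0.32. I check the charge on each partner. The substrate has given up charge at the saddle point, and the bromoethane has taken up charge at the saddle point.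

I take the breaking bond. The bromoethane shows a C9-Br8 distance of 1.95 Å at the path's start. Next comes C9-Br8 at 2.65 Å at the saddle point. The guess of 2.50 Å for C9-Br8 ended up 0.15 Å too short.

I take the forming bond. The product shows an O2-C9 separation of 1.48 Å at the product end of the path. Against that I set O2-C9 at 1.83 Å at the saddle point. The guess of 1.92 Å for O2-C9 lay 0.09 Å too long. The potential stands in for ωB97M-V/def2-TZVPD.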